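I start at the reactant end of the path, with the drawing: `C[C:7]1=[CH:1][CH2:13][CH2:9][CH:5]=[C:11]1C=O.[CH:6]#[CH:4]>>C[c:7]1[cH:1][cH:13][cH:9][cH:5][c:11]1C=O.[CH2:6]=[CH2:4]`. As drawn, from left to right, this step is a transfer of two hydrogens from a cyclohexadiene to an alkyne, drawn as one step.

I read the left side atom by atom. One molecule is a ring of six carbons. C7 carries the methyl group. C11 carries the formyl group. C7 and C11 are neighbours in the ring. The double bonds are C7-C1 and C5-C11. That leaves C13 and C9, a neighbouring pair between C1 and C5, each with two hydrogens. The ones that move are H13 on C13 and H9 on C9. The other molecule is the alkyne, with C6 and C4 joined by a triple bond, one hydrogen on each carbon.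

Now the right side. The ring is a benzene ring, and the methyl and formyl groups stay on C7 and C11. The two-carbon molecule has C6-C4 drawn as a double bond. The former H13 is bonded to C6 and the former H9 is bonded to C4. I commit to the count. Two bonds break: H13-C13 and C9-H9. Two bonds form: H13-C6 and H9-C4. Both hydrogens leave the ring from neighbouring carbons and land on neighbouring carbons.

I need my conventions now. Unless something else is named, an energy here is an electronic energy at B3LYP-D3(BJ)/def2-SVP in the gas phase and a barrier is counted from the complex of the two partners. By bond order is meant the Wiberg bond order in the IAO basis.

I take the four bonds at H13 and H9. In the calculation, the point at 6% of the stretch of the path in which the bonds change has an electronic energy at B3LYP-D3(BJ)/def2-SVP in the gas phase of 13.2 kcal/mol above the complex of the two partners, with 1.93 Å for H13-C6 (bond order 0.05), 1.90 Å for H9-C4 (0.05), 1.10 Å for H13-C13 (0.89), 1.11 Å for C9-H9 (0.87).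

Now the saddle point. Where does the transition state lie? 49% of the stretch of the path in which the bonds change lies before the transition state. Judged by how far the bond changes have come at the transition state, 34% on average (under 40% early, over 60% late), the transition state is early; the per cent of the stretch says where it lies on the way, which is another measure.

How high is it? The calculation finds a barrier that comes to 26.1 kcal/mol above the complex of the two partners, in electronic energy at B3LYP-D3(BJ)/def2-SVP in the gas phase. Beside it stands a barrier that comes to 36.0 kcal/mol above the complex of the two partners, in electronic energy at ωB97M-V/def2-TZVP//B3LYP-D3(BJ)/def2-SVP in the gas phase.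

I turn to the four bonds themselves. Do they change together or one after the other? Along the path C9-H9 and H13-C13 change together, and along the path H9-C4 and H13-C6 change together. The path has a single stage.

I take the pairs in turn. How do the two breaking bonds stand against each other at the transition state? C9-H9 and H13-C13 are about equally far along at the transition state. And the two forming bonds? H9-C4 and H13-C6 are about equally far along at the transition state. And the pair at H13, the bond it leaves and the bond it enters? At the transition state, H13-C13 and H13-C6 are about equally far along. And the pair at H9? C9-H9 and H9-C4 are about equally far along at the transition state.

I go on to C6 and C4, the carbons that receive H13 and H9. On the computed path, the point at 99% of the stretch of the path in which the bonds change has an electronic energy at B3LYP-D3(BJ)/def2-SVP in the gas phase of 34.4 kcal/mol below the complex of the two partners, with 1.08 Å for H13-C6 (bond order 0.90), 1.08 Å for H9-C4 (0.90), 1.86 Å for H13-C13 (0.05), 1.87 Å for C9-H9 (0.05).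

The point at 99% of that stretch is not the path's end: its energy stands 21.4 kcal/mol above the minimum at the product end of the path. The calculation gives a reaction energy that comes to -55.8 kcal/mol between the minima at the two ends of the path, in electronic energy at B3LYP-D3(BJ)/def2-SVP in the gas phase.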